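`CCC[C@@:7]1(CC)[CH2:6][C:2](=O)[O:4]1>>CCC[C:7](CC)=[CH2:6].O=[C:2]=[O:4]`

`CC[C@@:7]1(C2CC2)[CH2:6][C:2](=O)[O:4]1>>CC[C:7](C1CC1)=[CH2:6].O=[C:2]=[O:4]`

Read from left to right, both reactions drawn here are of one class: each is a loss of carbon dioxide from a beta-lactone ([2+2] cycloreversion to an alkene).

One group separates the two structures: the propyl member carries an open chain of three carbons where the cyclopropyl member carries a three-membered carbocycle, joined through one of its ring carbons. Each reactant is a beta-lactone, a four-membered ring that holds one oxygen and bears a carbonyl oxygen outside the ring. Going round the ring of either member, the quaternary carbon C7 is bonded to the methylene carbon C6, C6 to the carbonyl carbon C2, C2 to the ring oxygen O4, and O4 back to C7. In both reactions two ring bonds break, C6-C2 and C7-O4. The two ring bonds that remain change as drawn: C6-C7 rises to a double bond, and O4-C2 rises to a double bond. The varied group sits directly on C7, an atom that gives up its bond to O4; C7 also bears an ethyl group, the same in both members. The products are carbon dioxide, built from C2, O4 and the carbonyl oxygen, and an alkene with a terminal methylene at C6. On C7 that alkene carries ethyl and propyl in the propyl member, ethyl and cyclopropyl in the cyclopropyl member.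

At 1.0 kcal/mol or less a gap counts as too close to call; the two barriers have the same kind of zero: the reactant at its lowest located minimum; both levels use one set of geometries, optimised at B3LYP-D3(BJ)/def2-SVP; every barrier below is an electronic energy in the gas phase.

At B3LYP/def2-SVP, the propyl member has a barrier of 33.4 kcal/mol and the cyclopropyl member one of 31.9 kcal/mol; between the two lies a gap of 1.5 kcal/mol, the cyclopropyl member being the lower.

At B3LYP-D3(BJ)/def2-SVP the barrier is 32.6 kcal/mol for the propyl member and 31.4 kcal/mol for the cyclopropyl member: the two lie 1.2 kcal/mol apart, and the cyclopropyl member has the lower barrier.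

The barriers move by -0.8 kcal/mol for the propyl member and by -0.5 kcal/mol for the cyclopropyl member between B3LYP/def2-SVP and B3LYP-D3(BJ)/def2-SVP; the gap, the cyclopropyl member's barrier less the propyl member's, goes from -1.5 kcal/mol to -1.2 kcal/mol: a move of 0.3 kcal/mol.

Among 196 counted pairs that 106 reactions of the class form, barriers move by 0.7 kcal/mol in the median, gaps by 0.2 kcal/mol, each taken without its sign; in eight of ten pairs the gap moves by 0.4 kcal/mol at most; of the 147 pairs whose gap is called at B3LYP/def2-SVP, the order at B3LYP-D3(BJ)/def2-SVP is the same in 144, the reverse in none and too close to call in 3; this pair is one of those counted.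

If a further pair of this class is in question, the gap at B3LYP/def2-SVP stands for the gap at B3LYP-D3(BJ)/def2-SVP, give or take 0.4 kcal/mol in eight cases of ten; a barrier by itself moves by 0.7 kcal/mol in the median, at least twice as far as a gap (0.2 kcal/mol); what is counted is what the change of level does to a pair's gap, not the error of either level.

With 0.3 kcal/mol, the move of this pair's gap lies within the allowance of 0.4 kcal/mol; and the order stands: the lower barrier is the cyclopropyl member's at B3LYP/def2-SVP and at B3LYP-D3(BJ)/def2-SVP.

How often such an estimate holds was counted on some computed cases of the class; for further cases it may hold less often.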